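`C/[C:8](c1c(F)c(F)c(F)c(F)c1F)=[S+:2]\[O-:5].C[C:1]#[C:4]Br>>C[C@@:8]1(c2c(F)c(F)c(F)c(F)c2F)[S:2][O:5][C:4](Br)=[C:1]1C`

`C/[C:8](c1ccc(C#N)cc1)=[S+:2]\[O-:5].C[C:1]#[C:4]Br>>C[C@:8]1(c2ccc(C#N)cc2)[S:2][O:5][C:4](Br)=[C:1]1C`

The two reactions drawn here belong to one class: read from left to right, each is a 1,3-dipolar cycloaddition of a sulfine (a thiocarbonyl oxide) to an alkyne.

The single change between the two structures is the aryl group on C8: a pentafluorophenyl ring in the pentafluorophenyl member, a 4-cyanophenyl ring in the 4-cyanophenyl member. Every other atom of the drawings is common to both. The sulfine is a chain of three atoms, C8, S2 and O5, with a double bond between carbon and sulfur, a formal positive charge on S2 and a formal negative charge on O5; C8 also bears a methyl group. The partner is a bromoalkyne: C1 carries a methyl group, C4 a bromine atom, and a triple bond joins the two.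

In both reactions two bonds form, C8-C1 and O5-C4, joining the ends of the sulfine chain to the two alkyne carbons. C8-S2 drops to a single bond, and the triple bond between C1 and C4 becomes a double bond. The varied group sits directly on a reacting atom: C8 gains the bond to C1. The aryl ring is attached to C8 through one ring carbon. In the pentafluorophenyl ring, fluorine occupies each of the other five ring carbons; in the 4-cyanophenyl ring, the cyano group stands on the carbon opposite the point of attachment, and the remaining four ring carbons carry hydrogen.

Each product is a five-membered ring running C8, S2, O5, C4, C1, with sulfur bonded to oxygen and the formal charges gone. In that ring C4 bears the bromine atom, C1 a methyl group, and C8 its methyl group and its aryl group.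

Each structure is optimised at B3LYP-D3(BJ)/def2-SVP, and the harmonic frequencies are computed on it at the same level; two barriers that lie 1.0 kcal/mol or less apart count as too close to call; all barriers here come from one level, B3LYP-D3(BJ)/def2-SVP, in the gas phase; both members' barriers are counted from the separated molecules; to get the zero-point-corrected energy, the harmonic vibrations' zero-point energy is added to the electronic energy. In electronic energy one finds a barrier of 15.7 kcal/mol for the pentafluorophenyl member and of 14.1 kcal/mol for the 4-cyanophenyl member, a gap of 1.6 kcal/mol with the 4-cyanophenyl member as the lower. In the zero-point-corrected energy, the pentafluorophenyl member has a barrier of 16.8 kcal/mol and the 4-cyanophenyl member one of 15.2 kcal/mol; between the two lies a gap of 1.6 kcal/mol, the 4-cyanophenyl member being the lower. The pentafluorophenyl member's barrier moves by +1.1 kcal/mol from electronic energy to the zero-point-corrected energy, the 4-cyanophenyl member's by +1.1 kcal/mol: taken as the 4-cyanophenyl member's barrier less the pentafluorophenyl member's, the gap is -1.6 kcal/mol before the change and after, no move to the tenth. Taking the counted pairs of the class together, 562 pairs of 457 reactions, barriers move by 1.0 kcal/mol in the median, gaps by 0.1 kcal/mol, each taken without its sign; in eight of ten pairs the gap moves by 0.3 kcal/mol at most; among the 276 pairs with a called gap in electronic energy the order is the same in the zero-point-corrected energy for 256, the other way round for none and too close to call for 20; this pair is among those counted. Turning to a further pair of the class, the gap in electronic energy carries over to the zero-point-corrected energy as it is, within 0.3 kcal/mol in eight cases of ten; the barriers themselves move at least twice as far: 1.0 kcal/mol in the median against 0.1 kcal/mol; none of these numbers says how accurate the harmonic treatment is. This pair's gap moves by 0.0 kcal/mol, within the 0.3 kcal/mol that eight of ten keep; the 4-cyanophenyl member has the lower barrier in electronic energy and in the zero-point-corrected energy alike: the order holds.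

How often such an estimate holds was counted on some computed cases of the class; for further cases it may hold less often.

Oxidised sulfur needs a larger basis than def2-SVP. Outside that comparison, on the same geometries, the more reliable ωB97M-V/def2-TZVP gives electronic barriers of 25.9 kcal/mol for the pentafluorophenyl member and 23.7 kcal/mol for the 4-cyanophenyl member.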